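`C1CCC([C:2]([CH:9]=[C:10]=[O:1])=[O:7])C1.C[C:8]#[CH:5]>>C[c:8]1[c:10](=[O:1])[cH:9][c:2](C2CCCC2)[o:7][cH:5]1`

`Brc1ccc([C:2]([CH:9]=[C:10]=[O:1])=[O:7])cc1.C[C:8]#[CH:5]>>C[c:8]1[c:10](=[O:1])[cH:9][c:2](-c2ccc(Br)cc2)[o:7][cH:5]1`

The two reactions drawn here belong to one class: read from left to right, each is a [4+2] cycloaddition of an alpha-oxoketene with an alkyne to a 4H-pyran-4-one.

What stays the same in the cyclopentyl member and the 4-bromophenyl member is the alkyne and the reacting chain of the ketene partner. The alkyne is propyne: C5 is its terminal carbon, bearing hydrogen, and C8 is its internal carbon, bearing the methyl group. The ketene partner holds C10 double-bonded to both C9 and O1, and C9 is joined to the ketone carbon C2, whose oxygen is O7. Two bonds form in each member, O7-C5 and C10-C8, and the drawing has no bond that breaks. C2-C9 rises to a double bond, O7-C2 drops to a single bond, C9-C10 drops to a single bond, and C5-C8 drops to a double bond.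

The one group that is changed stands on C2: a cyclopentyl ring in the cyclopentyl member and a 4-bromophenyl ring in the 4-bromophenyl member, each joined to C2 through a ring carbon. C2 belongs to neither new bond; it is bonded to O7, one end of the new O7-C5 bond. Each product has a six-membered ring holding one oxygen atom and a ring ketone. That ring runs O7, C2, C9, C10, C8, C5 and back to O7, with O1 on C10, the methyl group on C8 and the changed group on C2.

A gap is called only where it is larger than 1.0 kcal/mol; both levels are asked on one set of geometries, optimised at B3LYP-D3(BJ)/def2-SVP; all barriers here are electronic energies in the gas phase; for either member a barrier is the height above the separated molecules.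

The barriers at B3LYP-D3(BJ)/def2-SVP are 18.1 kcal/mol for the cyclopentyl member and 16.3 kcal/mol for the 4-bromophenyl member, a gap of 1.8 kcal/mol with the 4-bromophenyl member as the lower.

The cyclopentyl member comes to a barrier of 25.8 kcal/mol at ωB97M-V/def2-TZVP, the 4-bromophenyl member to one of 24.5 kcal/mol; the 4-bromophenyl member's is the lower by 1.3 kcal/mol.

The barriers move by +7.7 kcal/mol for the cyclopentyl member and by +8.2 kcal/mol for the 4-bromophenyl member between B3LYP-D3(BJ)/def2-SVP and ωB97M-V/def2-TZVP; taken as the 4-bromophenyl member's barrier less the cyclopentyl member's, the gap is -1.8 kcal/mol at B3LYP-D3(BJ)/def2-SVP and -1.3 kcal/mol at ωB97M-V/def2-TZVP, a move of 0.5 kcal/mol.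

Across 299 counted pairs of 216 reactions in this class, 7.6 kcal/mol is the median size of a barrier's move and 0.5 kcal/mol that of a gap's; eight of ten gaps move by 0.9 kcal/mol or less; 196 of the pairs have a gap that is called at B3LYP-D3(BJ)/def2-SVP: at ωB97M-V/def2-TZVP the order is kept in 168 of these, turned round in none and too close to call in 28; the count holds this pair too.

With a further pair of the class in view, take the gap at B3LYP-D3(BJ)/def2-SVP as the estimate of the gap at ωB97M-V/def2-TZVP, usually to within 0.9 kcal/mol; a single barrier is another matter: its median move, 7.6 kcal/mol, is at least twice the gap's, 0.5 kcal/mol; what is counted is how the change of level carries through a pair, not the error of either level.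

Worked on this pair: a move of 0.5 kcal/mol, within the 0.9 kcal/mol that eight of ten keep; the 4-bromophenyl member has the lower barrier at B3LYP-D3(BJ)/def2-SVP and at ωB97M-V/def2-TZVP alike: the order holds.

How often such an estimate holds was counted on some computed cases of the class; for further cases it may hold less often.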